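On seeing `C=[C:7]1[O:1][C:4](=O)[CH:3]1C`, the forecaster thought of a four-membered lactone ring that would come apart into two cumulated fragments. The drawn structures say what has to happen. C3-C4 breaks and C7-O1 breaks. C3-C7 rises to a double bond, C4-O1 rises to a double bond, and what leaves is `C=C=CC` beside `O=C=O`.

Which of the two ring bonds would give way more readily? The forecaster reasoned that opening at oxygen would leave positive character on a vinyl-type carbon poorly suited to carry it. It reasoned that opening at the carbonyl carbon would leave negative character on the methyl-bearing carbon. The forecaster judged that these two tendencies would pull against each other. Both bonds were expected to be stretched beyond normal length yet still short of broken, each by a similar amount.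

Where on the way would the saddle point sit? The forecaster argued that a tense ring and very stable products should put it in the middle of the coordinate.

How high would the climb be? The forecaster thought that the release of the ring and of carbon dioxide would soften the barrier. It reasoned that the exocyclic methylene group would ease the making of the cumulene.

Now the optimised geometry, starting with the carbon-carbon bond. The ring begins with C3-C4 measuring 1.54 Å at the reactant end of the path, and the saddle point has C3-C4 measuring 1.78 Å at the transition state. The forecast of 2.10 Å for C3-C4 is 0.32 Å longer than the calculated value.

The carbon-oxygen bond comes next. The path starts with C7-O1 measuring 1.41 Å at the reactant end of the path, and at the top one finds C7-O1 measuring 2.14 Å at the transition state. On this distance, the forecast of 2.00 Å for C7-O1 is 0.14 Å shorter than the calculated value and counts as a hit.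

The saddle point itself is a ring of four reacting atoms, and its vibrational analysis shows a single imaginary frequency of 817i cm-1.

How far has each bond come? For what follows, by bond order is meant the Wiberg bond order in the IAO basis, by charge the IAO charge, at B3LYP-D3(BJ)/def2-SVP. In these terms C3-C4 stands at 41% of its change in bond order at the transition state, while C7-O1 stands at 79% of its change in bond order. The two bonds have stretched less evenly than the forecaster expected, with C7-O1 further along in both length and bond order. Over both, on average the two breaking bonds stand at 60% of their change in bond order. As to the place of the saddle point, the blind forecast that the transition state would be central does not hold: this is a late transition state.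

What remains is the energy. For this, the level is M06-2X/def2-TZVP//B3LYP-D3(BJ)/def2-SVP in the gas phase and the energies are given in electronic energy, unless something else is named; a barrier is counted from the minimum at the reactant end of the path. The two ends of the path are linked by a reaction energy in electronic energy between the minima at the two ends of the path at M06-2X/def2-TZVP//B3LYP-D3(BJ)/def2-SVP in the gas phase that comes to -3.1 kcal/mol. Single points on the same geometries give a 48.0 kcal/mol barrier in electronic energy above the minimum at the reactant end of the path at B3LYP-D3(BJ)/def2-SVP in the gas phase. A second functional yields a 51.4 kcal/mol barrier in electronic energy above the minimum at the reactant end of the path at ωB97M-V/def2-TZVP//B3LYP-D3(BJ)/def2-SVP in the gas phase. The value to be judged is a 52.3 kcal/mol barrier in electronic energy above the minimum at the reactant end of the path at M06-2X/def2-TZVP//B3LYP-D3(BJ)/def2-SVP in the gas phase. The blind forecast of 41.0 kcal/mol for the barrier in electronic energy above the minimum at the reactant end of the path at M06-2X/def2-TZVP//B3LYP-D3(BJ)/def2-SVP in the gas phase lies 11.3 kcal/mol under the calculated value.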